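Start with what the drawing gives you, the groups on and next to the reacting atoms: `O=[C:6]=[CH:3]C(F)(F)F.C[C:1](F)=[C:7]=O>>C[C@@:1]1(F)[C:6](=O)[C@H:3](C(F)(F)F)[C:7]1=O`. As drawn, from left to right, this step is a [2+2] cycloaddition of two ketenes to a cyclobutane-1,3-dione.

What is each molecule? The left one is a ketene whose terminal carbon, C3, bears a hydrogen and a trifluoromethyl group. C3 is double-bonded to C6, and C6 carries that molecule's oxygen by a second double bond. The right one is a ketene as well. Its terminal carbon, C1, bears a methyl group and a fluorine atom and has no hydrogen. C1 is double-bonded to C7, and C7 carries the oxygen of this molecule. That gives you four reacting atoms: two carbonyl carbons, C6 and C7, with nothing on them beyond their oxygen, and two substituted carbons, C3 and C1.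

Which bonds have to change? Look across the two molecules. C3 of the left ketene joins C7 of the right one, and C3-C7 is a new bond. C6 of the left ketene joins C1 of the right one, and C6-C1 is the other new bond. Each new bond links the substituted carbon of one ketene to the carbonyl carbon of its partner. Inside each ketene, one carbon-carbon double bond is affected: C3-C6 drops to a single bond, and C1-C7 drops to a single bond.

And what is new in the product? It has a four-membered carbon ring in which C6 and C7, each still a carbonyl carbon, are linked through C1 on one side and through C3 on the other. C1 now bears its methyl group and fluorine atom beside two ring bonds, and C3 bears its hydrogen and trifluoromethyl group beside two ring bonds.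

B3LYP-D3(BJ)/def2-SVP for energies, geometries and harmonic frequencies alike, ideal gases at 298.15 K and 1 atm each; in this class two molecules meet at the saddle point, and barriers count from the separated molecules. A Gibbs free energy of activation adds to the electronic barrier the changes in zero-point energy, thermal enthalpy and, times minus the temperature, entropy. The barrier goes from 9.0 kcal/mol in electronic energy to 23.3 kcal/mol in free energy: by +14.3 kcal/mol. Two molecules become one unit at the saddle point, so free motion turns into vibration: the entropy term alone comes to +13.8 kcal/mol. Over 99 counted reactions of the class: a median of +13.8 kcal/mol, +12.9 kcal/mol to +14.7 kcal/mol for four in five; here it lies inside that range. Among these reactions a correction of +13.8 kcal/mol brought the electronic barrier to the one in free energy, within a margin of 0.9 kcal/mol, in at least four cases in five. Here: 9.0 kcal/mol plus 13.8 kcal/mol makes 22.8 kcal/mol, against 23.3 kcal/mol computed: 0.5 kcal/mol apart, inside the margin.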